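Start with the groups, straight from the drawing of the reactant, `N#Cc1cccc([C:10]2=[C:6](Cl)[C:2](=[O:7])[C:5](=[O:4])[O:9]2)c1`. What sits on C10? A phenyl ring, and you can see that this phenyl ring carries a cyano group at its meta position. What sits on C6? One chlorine atom, and no hydrogen. C2 carries O7 as a carbonyl oxygen, and C5 carries O4 in the same way, so two carbonyl groups stand side by side, joined through C5-C2. C5 has O9 as its third neighbour, and O9 is joined to C10 on its other side. The one carbon-carbon double bond of the ring runs between C10 and C6. Count round that ring and you reach five atoms: O9, C5, C2, C6 and C10.

Now the whole reaction, with the same labels on both sides: `N#Cc1cccc([C:10]2=[C:6](Cl)[C:2](=[O:7])[C:5](=[O:4])[O:9]2)c1>>N#Cc1cccc([C:10]([C:6](Cl)=[C:2]=[O:7])=[O:9])c1.[C-:5]#[O+:4]`. The step drawn here, read from left to right, is a loss of carbon monoxide from a furan-2,3-dione to an alpha-oxoketene.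

What has to happen, then? Compare the two sides atom by atom, as you would at the board. Two bonds break: O9-C5 and C5-C2. Both of them are bonds to C5, so C5 leaves with O4 as the small molecule `[C-:5]#[O+:4]`, and the ring opens. What remains is the open chain `N#Cc1cccc([C:10](=[O:9])[C:6](Cl)=[C:2]=[O:7])c1`. Follow O9 first: its one neighbour is now C10, and O9-C10 rises to a double bond. C10 is thus a ketone carbon, and it still bears the same phenyl ring. Next look at the old ring double bond: C6-C10 drops to a single bond. And C2-C6 rises to a double bond, so C6, with its chlorine atom, stands at the start of a run of two adjacent double bonds through C2 to O7. What about C5-O4? It rises to a triple bond in the departing molecule. C2-O7 is drawn double on both sides. The cyano group, the phenyl ring and the chlorine atom keep their bonds as drawn.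

How far a bond has come means the share that it has made of its change in Wiberg bond order between the path's two ends; energies are electronic, at B3LYP-D3(BJ)/def2-SVP, in the gas phase, counted from the minimum at the reactant end of the path. The step has a barrier of 34.1 kcal/mol and a reaction energy of +24.7 kcal/mol. The saddle point has O9-C5 at 2.17 Å (bond order 0.19) and C5-C2 at 2.13 Å (bond order 0.31). There the two breaking bonds have come 73% of their way on the mean; in its class, 158 steps computed alike, the median is 69% and eight of ten lie between 65% and 74%: this step lies at the upper edge of that span, within a point of its end. Of these steps the half with a reaction energy of +18.8 kcal/mol or under has its saddle points at a median of 67%, the other half at 72%: in this class the bonds have come less far at the saddle points of the less uphill steps; this step is of the more uphill half. Three classes, computed alike and ordered by their median reaction energies, each with that median and, behind it, the median of how far the bonds have come at its saddle points: a 1,3-dipolar cycloaddition of a nitrile sulfide to an alkyne, 205 steps: -75.4 kcal/mol, 18%; a 6 pi electrocyclic ring closure, 174 steps: -22.7 kcal/mol, 40%; this step's class, 158 steps: +18.8 kcal/mol, 69%. Over the steps of this step's class the bond in O9-C5's place is the further along at the saddle point in 78 of every 100, the one in C5-C2's place in 0; in 22 the two are level or no call can be made; in this step O9-C5 is the further along. Within 5 points of the median of this step's class: there lie eight of ten or more of its steps, and so much a next step of the class has to allow for; less far the less uphill that next step is. With the geometries unchanged, a better level, ωB97M-V/def2-TZVP, gives this step a reaction energy of +17.2 kcal/mol. At ωB97M-V/def2-TZVP the median reaction energy for this step's class would be about +12 kcal/mol in place of +18.8 kcal/mol. At ωB97M-V/def2-TZVP the median reaction energy for the 1,3-dipolar cycloaddition of a nitrile sulfide to an alkyne would be about -83 kcal/mol in place of -75.4 kcal/mol.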